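`Cl[C:3](=[CH2:7])[CH:8]=[O:9].C1C[CH:1]=[CH:5]O1`

Take the ring of six reacting atoms at the saddle point, C3, C8, O9, C1, C5 and C7, and read the reaction as drawn: `Cl[C:3](=[CH2:7])[CH:8]=[O:9].C1C[CH:1]=[CH:5]O1>>Cl[C:3]1=[CH:8][O:9][C@H:1]2CCO[C@H:5]2[CH2:7]1`. As drawn, from left to right, this step is a hetero-Diels-Alder reaction of a heterodiene with an alkene. What is the heterodiene? It is `[CH2:7]=[C:3](Cl)[CH:8]=[O:9]`, an open chain running O9, C8, C3, C7: O9 is the aldehyde oxygen on C8, which carries one hydrogen, C3 carries the chlorine, and C7 is a methylene end. And the alkene? It is `[CH:1]1=[CH:5]OCC1`, a five-membered ring with one oxygen, in which C1 and C5 are the double-bonded carbons; C5 bears the ring oxygen, C1 bears a ring methylene, and each has one hydrogen. Which bonds change, as you read across the arrow? C7-C5 forms and O9-C1 forms. C8-O9 drops to a single bond, C7-C3 drops to a single bond, C5-C1 drops to a single bond, and C3-C8 rises to a double bond. The transition state is endo. What is new in the product, `Cl[C:3]1=[CH:8][O:9][C@H:1]2CCO[C@H:5]2[CH2:7]1`? You see a second ring, which shares C1 and C5 with the old one; C1 now bears O9, and C5 now bears C7 beside its ring oxygen. In this class two molecules meet at the saddle point; level, geometries and harmonic frequencies: B3LYP-D3(BJ)/def2-SVP, gas phase; both barriers count from the separated molecules. Vibrations keep half a quantum each even at absolute zero: the zero-point energy; its change on the way to the saddle point goes into the barrier. For this step the calculation gives 17.3 kcal/mol in electronic energy and 18.9 kcal/mol with zero-point energy: its correction is +1.6 kcal/mol. +1.7 kcal/mol is the median correction over 153 of the class's steps, and +1.4 kcal/mol to +2.0 kcal/mol holds four in five of them; the step told here lies inside that range. For a further step of the class: its electronic barrier plus 1.7 kcal/mol, margin 0.3 kcal/mol: enough in at least four of five counted steps. 17.3 kcal/mol plus 1.7 kcal/mol makes 19.0 kcal/mol; computed: 18.9 kcal/mol; the gap, 0.1 kcal/mol, lies inside the margin. On the same geometries the more reliable ωB97M-V/def2-TZVP gives this step an electronic barrier of 25.0 kcal/mol.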